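Student: What can I read off this step from the drawing alone: `C[C:2]1=[C:4](C(F)F)[CH2:9]O[CH2:5]1>>C[c:2]1[c:4](C(F)F)[cH:9]o[cH:5]1.[H][H]`?

Tutor: Begin at the reacting atoms. C9 and C5 are the two methylene carbons of the ring, with the ring oxygen between them; H9 sits on C9 and H5 sits on C5. Next to C9 stands C4, which carries the difluoromethyl group, and next to C5 stands C2, which carries the methyl group. The step drawn here, read from left to right, is a loss of dihydrogen from a five-membered ring (a 1,4-elimination across the ring).

The left side holds one molecule, the dihydrofuran `C[C:2]1=[C:4](C(F)F)[CH2:9]O[CH2:5]1`. The right side holds two molecules, the furan `C[c:2]1[cH:5]o[cH:9][c:4]1C(F)F` and dihydrogen `[H][H]`. The new sigma bond on the product side is H9-H5, which joins two hydrogens that start on different carbons. H9-C9 and C5-H5 are gone. Inside the ring, C9-C4 and C2-C5 each rise to a double bond, and C4-C2, the ring's one double bond on the left, drops to a single bond.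

Both reaction energies are taken between the separate, relaxed molecules of the two sides, the reactant side's energy being taken off the product side's; the class is one in which one molecule becomes two; the geometries, the harmonic frequencies and the energies all come from one level, B3LYP-D3(BJ)/def2-SVP in the gas phase; each species counts as an ideal gas at 1 atm, 298.15 K. This step's reaction energy is 13.4 kcal/mol in electronic energy and -0.6 kcal/mol in free energy: a correction of -14.0 kcal/mol. -7.9 kcal/mol is the entropy term by itself: splitting one molecule into two trades vibration for translation and rotation; the remaining -6.1 kcal/mol of the correction comes from zero-point energy and thermal enthalpy. Over 8,144 computed steps of every class in which one molecule becomes two (up to 24 non-hydrogen atoms), around a median of -15.1 kcal/mol, four in five of the corrections lie from -17.1 kcal/mol to -13.3 kcal/mol; without a class to go by, the estimate is the electronic reaction energy less 15.1 kcal/mol, give or take 2.0 kcal/mol. The margin is too narrow for some kinds of splitting, though, which take off about 18 kcal/mol. In this one class 210 steps are counted: median correction -14.7 kcal/mol, four fifths of them between -15.8 kcal/mol and -14.0 kcal/mol; this step lies at the upper end of that range. To estimate the reaction energy in free energy of a further step of this class, take 14.7 kcal/mol off its electronic reaction energy and allow 1.1 kcal/mol, as far as that range reaches from the median; what the margin covers is the correction's spread, not the error of a reaction energy. On this step, by the count of molecules alone, 13.4 kcal/mol less 15.1 kcal/mol gives -1.7 kcal/mol, 1.1 kcal/mol from the computed -0.6 kcal/mol: inside the count's margin of 2.0 kcal/mol. Worked with the class's median, 13.4 kcal/mol less 14.7 kcal/mol comes to -1.3 kcal/mol, 0.7 kcal/mol from the computed -0.6 kcal/mol, inside the class's margin of 1.1 kcal/mol; of the two the class's rule lands nearer.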